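Which groups sit on or next to the reacting atoms? The step is drawn as `Fc1ccccc1[C:2]([C:9]1=[C:7]([CH3:4])CCC1)=[O:8]>>Fc1ccccc1/[C:2](=[C:9]1\CCC[C:7]1=[CH2:4])[OH:8]`. The carbonyl carbon C2 carries O8 as its double-bonded oxygen, a phenyl ring with fluorine on the ring carbon next to the point of attachment, and the alkene carbon C9. C9 is double-bonded to C7, and C7 carries the methyl carbon C4, which holds H4 among its three hydrogens.

The step drawn here, read from left to right, is a [1,5] sigmatropic shift of hydrogen from a methyl group, cis to the carbonyl group, to the oxygen of an enone or enal, giving a dienol.

What frame holds these atoms? C7 and C9 are neighbours in a carbocycle, and three methylene groups link them round the ring. That ring has five members, all of them carbon.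

Which bonds change? The H4-C4 bond breaks and the H4-O8 bond forms. The C4-C7 bond rises to a double bond, the C7-C9 bond drops to a single bond, the C9-C2 bond rises to a double bond, and the C2-O8 bond drops to a single bond.

What is new in the product? In `[CH2:4]=[C:7]1CCC/[C:9]1=[C:2](/[OH:8])c1ccccc1F`, C2 bears a hydroxyl group whose hydrogen is H4, and C4 is a terminal methylene group on C7. Both carbon-carbon double bonds of the dienol, C9-C2 and C4-C7, stand outside the ring.

Both barriers are electronic energies in the gas phase, counted from the reactant at its lowest located minimum, on geometries from B3LYP-D3(BJ)/def2-SVP.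

From B3LYP-D3(BJ)/def2-SVP to ωB97M-V/def2-TZVP this step's barrier goes from 28.4 kcal/mol to 32.0 kcal/mol: by +3.6 kcal/mol. That move has a median of +2.9 kcal/mol in its class (225 steps computed alike) and runs from +2.1 kcal/mol to +3.7 kcal/mol in eight of ten: this step lies inside that span. For a next step computed alike, put the ωB97M-V/def2-TZVP barrier at the B3LYP-D3(BJ)/def2-SVP barrier plus the class's median, allowance 0.8 kcal/mol: no fewer than eight of ten counted steps lay within the allowance. Left as it stands, this step's 28.4 kcal/mol at B3LYP-D3(BJ)/def2-SVP lies 3.6 kcal/mol from its barrier at ωB97M-V/def2-TZVP; after the median is added the sum, 31.3 kcal/mol, stands 0.7 kcal/mol away, within the allowance. This step is itself among the 225 steps counted.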